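In `C[N:3](N)[CH2:4][CH:8](N)[OH:2]>>C[N:3](N)[CH:8](N)[CH2:4][OH:2]`, the bonds that have to be made and broken are these: C8-N3 forms, C4-O2 forms, C8-O2 breaks, C4-N3 breaks. Sorted by what happens to the bonds, this step stands with steps that start from one molecule, from two public data sets, recomputed alike, in which likewise a carbon-nitrogen bond forms, a carbon-oxygen bond forms, a carbon-nitrogen bond breaks and a carbon-oxygen bond breaks. The sorting looks at the changing bonds and at which of them share an atom, at nothing beyond in the molecule; the members hold up to 10 non-hydrogen atoms.

What is the starting molecule? It is a single open chain with no formal charge on any atom. Its carbon C4 is a methylene group lying between N3 and C8.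

What sits at the reacting atoms? N3 is a tertiary nitrogen: beside C4 it bears a methyl group and an amino group, and that amino group is bonded to it through its own nitrogen. C8 bears a hydrogen, an amino group and the hydroxyl oxygen O2. O2 carries one hydrogen, and C8 is its only bond to a non-hydrogen atom.

What shape do the reacting atoms take? N3, C4, O2 and C8 are the reacting atoms, and at the saddle point they form a ring of four atoms.

What is new in the product? C8 now bears two nitrogens, N3 and its amino group, beside its hydrogen. C4 now bears the hydroxyl oxygen O2 and its two hydrogens.

On geometries from B3LYP-D3(BJ)/def2-SVP throughout: electronic energies in the gas phase, with barriers from the minimum at the reactant end of the path.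

From B3LYP-D3(BJ)/def2-SVP to ωB97M-V/def2-TZVP this step's barrier goes from 82.1 kcal/mol to 89.8 kcal/mol: by +7.7 kcal/mol. The class's own record, 107 steps computed alike: a median move of +1.4 kcal/mol, eight of ten from -1.9 kcal/mol to +6.9 kcal/mol: this step lies over the upper end of that span. The class moves by +1.4 kcal/mol in the median, by less than its allowance; on a single step the median may help or not; for a next step computed alike expect the barrier at ωB97M-V/def2-TZVP within 5.5 kcal/mol of its barrier at B3LYP-D3(BJ)/def2-SVP plus the class's median: the sum lay that near in eight of ten or more of the steps counted. Left as it stands, this step's 82.1 kcal/mol at B3LYP-D3(BJ)/def2-SVP lies 7.7 kcal/mol from its barrier at ωB97M-V/def2-TZVP; the class's median added gives a sum of 83.5 kcal/mol, 6.3 kcal/mol away: outside the allowance. This step is one of the 107 steps counted.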